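Notes to self on one change. Read the structures first. Both reactions use the same alkyne, `C[C:6]#[C:4]Br`, with a methyl group on C6 and a bromine on C4. C6-C4 is drawn as a triple bond. The azides are `CC(C)(C)[N:7]=[N+:8]=[N-:1]` and `COc1ccc([N:7]=[N+:8]=[N-:1])cc1`, and they differ in one group only. That group sits directly on N7, an atom that gets a new bond: N7-C6 forms at the methyl-bearing carbon. At the other end of the azide, N1-C4 forms at the bromine-bearing carbon. N8 stands between N7 and N1 and picks up no new partner. In one member, N7 carries the tert-butyl group, a saturated carbon with three methyl groups on it. In the other, N7 carries a benzene ring with a methoxy group para to N7. Both reactions close a ring, as in `Cc1c(Br)nnn1C(C)(C)C`.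

What did the blind forecaster make of this? The forecaster reasoned that an aryl group on N7 would conjugate with the azide and narrow the frontier gap to the alkyne. It reasoned that the para methoxy group would push further electron density onto the azide. The forecaster judged the tert-butyl azide to be the less activated partner. It also pictured the tert-butyl group pressed against the methyl group at the forming N7-C6 bond. A flat aryl ring was expected to turn its edge toward that methyl group. The forecaster expected the 4-methoxyphenyl member to have the lower barrier, and it guessed a size for the gap.

What follows is electronic energy at ωB97M-V/def2-TZVP on geometries from B3LYP-D3(BJ)/def2-SVP in the gas phase wherever nothing else is named, with each barrier counted from the separated molecules. The blind forecast that the 4-methoxyphenyl member would have the lower barrier holds: the barrier in electronic energy above the separated molecules at ωB97M-V/def2-TZVP//B3LYP-D3(BJ)/def2-SVP in the gas phase for the tert-butyl member, 22.8 kcal/mol, is higher than that for the 4-methoxyphenyl member, 20.9 kcal/mol. In the calculation, the barrier in electronic energy above the separated molecules at ωB97M-V/def2-TZVP//B3LYP-D3(BJ)/def2-SVP in the gas phase of the 4-methoxyphenyl member lies 1.9 kcal/mol below that of the tert-butyl member. On the size of that gap, the blind forecast of 2.0 kcal/mol for the gap by which the 4-methoxyphenyl member would lie below the other, both barriers taken in electronic energy above the separated molecules at ωB97M-V/def2-TZVP//B3LYP-D3(BJ)/def2-SVP in the gas phase, came out 0.1 kcal/mol too large, which counts as a hit.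

Now the two transition states, one member beside the other. Charges are IAO charges and bond orders are Wiberg bond orders in the IAO basis, at B3LYP-D3(BJ)/def2-SVP. The group sits on N7, so the bond to ask about is N7-C6, set against N1-C4 at the other end of the azide. How far has each come? At the transition state of the tert-butyl member, N1-C4 and N7-C6 are about equally far along. N1-C4 and N7-C6 are about equally far along at the transition state of the 4-methoxyphenyl member. Where on the path does the saddle point sit? The transition state is early in both members. Across the pair, the two members are about the same in the mean share of their change in bond order that the two forming bonds have made, the charge on C6, the charge on C4 and the synchronicity, all at the transition state.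

What differs sits on the nitrogens. At N7, the atom carrying the group, the charge on N7 at the transition state of the 4-methoxyphenyl member, -0.19 e, is more positive than that at the transition state of the tert-butyl member, -0.23 e. At the terminal nitrogen N1, the charge on N1 at the transition state of the 4-methoxyphenyl member, -0.13 e, is more positive than that at the transition state of the tert-butyl member, -0.16 e.

Then the end of the step: the reaction energy in electronic energy between the separate, relaxed molecules of the two sides at ωB97M-V/def2-TZVP//B3LYP-D3(BJ)/def2-SVP in the gas phase for the tert-butyl member, -74.9 kcal/mol, and that for the 4-methoxyphenyl member, -75.6 kcal/mol, are about the same. Finally, the two members side by side once more: the barrier in electronic energy above the separated molecules at B3LYP-D3(BJ)/def2-SVP in the gas phase for the 4-methoxyphenyl member, 15.8 kcal/mol, is lower than that for the tert-butyl member, 17.6 kcal/mol.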